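Take the reaction `CC[N:5]=[N+:7]=[N-:3].CCOC(=O)C[C:6]#[CH:1]>>CCOC(=O)C[c:6]1[n:3][n:7][n:5](CC)[cH:1]1` and ask what has to be made and what has to be broken. Two bonds have to be made: N5-C1, from the nitrogen that carries the ethyl group to the terminal alkyne carbon, and N3-C6, from the end nitrogen of the azide to the alkyne carbon that carries the ester side chain. Which bonds break? None outright: N5, N7 and N3 stay linked as a chain, with N7 in the middle, and C1 stays bonded to C6. Count the atoms of the ring in the product and you reach five.

The step drawn here, read from left to right, is a 1,3-dipolar cycloaddition of an azide to an alkyne.

Where do the structures come from? The saddle point and the minima on both sides were optimised at B3LYP-D3(BJ)/def2-SVP, and at the saddle point the reacting atoms form a ring of five atoms. Every other level you meet here is a single point on those geometries. That leaves you two open questions. How high is the barrier, and how far does the number differ from one level to another?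

Start with the level of the geometries. Barriers are counted from the separated molecules; unless something else is named they are given in electronic energy, in the gas phase, at B3LYP-D3(BJ)/def2-SVP. The climb from the two molecules to the saddle point comes out as a 13.9 kcal/mol barrier at B3LYP-D3(BJ)/def2-SVP in the gas phase, in electronic energy, above the separated molecules. Beyond the saddle point stands the ring product, and the calculation gives a reaction energy of -78.4 kcal/mol at B3LYP-D3(BJ)/def2-SVP in the gas phase, in electronic energy, between the separate, relaxed molecules of the two sides.

Now keep the basis set and change the functional. What do you get? This single point yields a 13.7 kcal/mol barrier at PBE0-D3(BJ)/def2-SVP//B3LYP-D3(BJ)/def2-SVP in the gas phase, in electronic energy, above the separated molecules. For the product it yields a reaction energy of -87.9 kcal/mol at PBE0-D3(BJ)/def2-SVP//B3LYP-D3(BJ)/def2-SVP in the gas phase, in electronic energy, between the separate, relaxed molecules of the two sides. Going from B3LYP-D3(BJ)/def2-SVP to PBE0-D3(BJ)/def2-SVP//B3LYP-D3(BJ)/def2-SVP, in electronic energy in the gas phase, moves the barrier, counted from the separated molecules, by 0.2 kcal/mol, which counts as about the same.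

The third level brings a new functional and a new basis set at once. Its single point yields a 19.2 kcal/mol barrier at ωB97X-D/6-311+G(d,p)//B3LYP-D3(BJ)/def2-SVP in the gas phase, in electronic energy, above the separated molecules. On the product side you read a reaction energy of -79.3 kcal/mol at ωB97X-D/6-311+G(d,p)//B3LYP-D3(BJ)/def2-SVP in the gas phase, in electronic energy, between the separate, relaxed molecules of the two sides. And the shift? Going from B3LYP-D3(BJ)/def2-SVP to ωB97X-D/6-311+G(d,p)//B3LYP-D3(BJ)/def2-SVP, in electronic energy in the gas phase, raises the barrier, counted from the separated molecules, by 5.3 kcal/mol.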